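The first molecule, `[n:5]1[c:7]([n:6](c(-c2ccccc2C(F)(F)F)n1)[CH3:8])-[c:3]1[c:1](F)cc(Cl)c[cH:2]1`, case A, joins a five-membered ring holding three nitrogen atoms to a benzene ring through the bond C7-C3. That benzene ring carries a chlorine atom opposite C3, and the five-membered ring carries, at its remaining carbon, a second benzene ring with a trifluoromethyl group beside the point of attachment. The second molecule, `C(C)Oc1c(Cc2ccccc2)[c:13]([n:14](-[c:12]2[n:9]cc(Br)c[c:10]2[F:11])[n:15]1)[CH3:16]`, case B, joins a five-membered ring with two adjacent nitrogen atoms to a pyridine ring through the bond N14-C12. Its pyridine ring carries a bromine atom opposite C12, and its five-membered ring carries a benzyl group and an ethoxy group.

The step, each time, is the passage of two linked aromatic rings through one plane. Both axes link a five-membered ring to a six-membered ring, and in both a methyl group and a fluorine atom stand among the neighbours of the axis. The axis of case A runs from carbon to carbon, that of case B from nitrogen to carbon, and the pyridine ring places a ring nitrogen beside the axis where the benzene ring of case A has only carbon. Each ring presents two neighbours of the axis, and the rotation brings them together in pairs, one pair on each edge. The neural network potential OrbMol v2 gave both geometries and energies.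

Case A comes first. Of the four atoms beside the axis of case A, N5 is bare, N6 bears a methyl group, C2 bears a hydrogen and C1 bears a fluorine. At the transition state N6 of case A faces C2 and N5 faces C1. The twist of one ring against the other of case A goes from about 45° at the start to 3° in the transition state and to about 55° at the end. H2 belongs to the benzene ring and H8 to the methyl group. On the edge where N6 of case A faces C2, the closest contact at the saddle point is H8···H2 at 2.09 Å. Gas-phase electronic energy is meant, counted from the starting form. The path passes over a barrier of 7.1 kcal/mol for case A. One starting conformer of each molecule was followed. The end of case A lies 2.4 kcal/mol above the start. The potential aims to copy ωB97M-V/def2-TZVPD.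

Case B follows the same course. Next to the axis of case B, N15 is bare, C13 bears a methyl group, N9 is bare and C10 bears a fluorine. At the transition state C13 of case B faces N9 and N15 faces C10. The twist of one ring against the other of case B moves from about 40° through 1° at the saddle to about 35°. The torsion angle C13-N14-C12-C10 of case B is -179° in the transition structure. H16 belongs to the methyl group, and F11 is the fluorine atom of the pyridine ring. Where C13 of case B passes N9, H16···N9 closes to 2.63 Å at the saddle point. Where N15 of case B passes C10, N15···F11 closes to 2.61 Å at the saddle. N14-C12 of case B keeps the value 1.40 Å from start to end. The angle N14-C12-C10 of case B goes from 121° at the start to 123° in the transition state and to 121° at the end. Its energy profile has a saddle point 1.6 kcal/mol above the start for case B. The end minus the start of case B comes to 0.2 kcal/mol, and the two count as level. A single transition state was computed in each molecule, and more may exist.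

Set side by side, the two paths give one comparison. Case B passes over a barrier 5.5 kcal/mol lower than that of case A. Case B carries benzyl and ethoxy groups on its five-membered ring, where case A carries a benzene ring with a trifluoromethyl group. These molecules differ in more than the groups beside the axis.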